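Which groups sit on or next to the reacting atoms in `N#CC[N:4]=[N+:9]=[N-:6].CN(C)[CH:3]=[CH2:5]>>CN(C)[C@H:3]1[N:6]=[N:9][N:4](CC#N)[CH2:5]1`? In the azide, N4 carries a methylene group that bears the cyano group, and the chain N4, N9, N6 ends in N6, which has no substituent. As drawn, N9 has a formal positive charge and N6 a formal negative charge. In the alkene, C3 bears the dimethylamino group and one hydrogen, while C5 is a methylene end.

The step drawn here, read from left to right, is a 1,3-dipolar cycloaddition of an azide to an alkene.

Which atoms become joined? Two bonds form: N4-C5 and N6-C3. The azide end with the substituent thus bonds to the methylene end of the alkene, and the bare end bonds to the carbon with the dimethylamino group.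

Which drawn bonds lose a bond order? N4-N9 drops to a single bond, and C5-C3 drops to a single bond.

What does the product look like? It has a ring of five atoms, running C3, N6, N9, N4, C5, and it carries no formal charges. C3 now bears a defined configuration as drawn.

Nothing was optimised in a solvent model: the gas-phase geometries are kept, and the energy in such a model is computed on them as they are; the level is B3LYP-D3(BJ)/def2-SVP throughout, and the kind of energy is electronic; as its zero a barrier has the separated molecules. In the gas phase this step's barrier is 13.3 kcal/mol; in a conductor-like polarizable continuum model of toluene it is 14.5 kcal/mol, and the shift is +1.2 kcal/mol. Looking at all 759 counted steps of this class, the median shift of the barrier is +0.9 kcal/mol; eight of ten lie between +0.4 kcal/mol and +1.6 kcal/mol; this step belongs to those counted and lies within that span. Should a further step of the class come up, add 0.9 kcal/mol to its barrier in the gas phase to estimate the one in the conductor-like model of toluene; the margin that goes with the estimate is 0.7 kcal/mol, the farthest that the span runs from its median; the margin is on the shift alone, not on how true the continuum model is; with 0.7 kcal/mol of margin on 0.9 kcal/mol, eight cases of ten share the sign of the shift, while its size runs from +0.4 kcal/mol to +1.6 kcal/mol. This step's barrier by the rule is 13.3 kcal/mol plus 0.9 kcal/mol, which is 14.2 kcal/mol; the barrier computed in the conductor-like model of toluene is 14.5 kcal/mol; the gap, 0.3 kcal/mol, lies inside the margin; the barrier in the gas phase, left as it is, lies 1.2 kcal/mol from the value computed in the conductor-like model of toluene. This step's gas-phase barrier is better taken from ωB97M-V/def2-TZVP, which on the same geometries gives 21.2 kcal/mol.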